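`C/[N+:8]([CH2-:3])=[CH:4]/[C:5](C)=O.C[CH:2]=[CH2:6]>>C[N:8]1[CH2:3][C@@H:2](C)[CH2:6][C@@H:4]1[C:5](C)=O`

`C/[N+:8]([CH2-:3])=[CH:4]/[C:5](C)=O.C[Se][CH:2]=[CH2:6]>>C[Se][C@@H:2]1[CH2:3][N:8](C)[C@@H:4]([C:5](C)=O)[CH2:6]1`

As drawn, from left to right, either reaction is a 1,3-dipolar cycloaddition of an azomethine ylide to an alkene.

Same in the methyl member and the methylseleno member: the ylide. N8 carries a methyl group and a positive formal charge, C3 is a methylene end with the negative formal charge, and N8 is double-bonded to C4, which carries an acetyl group through its carbonyl carbon C5. The alkene end C6 is an unsubstituted methylene in both. Two bonds form, C4-C6 and C3-C2, joining the ends of the ylide to the ends of the alkene. Nothing is drawn as breaking outright: C6-C2 and N8-C4 each drop to a single bond, and the formal charges are gone in the product.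

The one change sits on C2, an atom that gains a bond. The methyl member's alkene is propene, with a methyl group on C2; the methylseleno member's is methyl vinyl selenide, with a methylseleno group joined to C2 through selenium.

Each product is a neutral pyrrolidine, a five-membered ring with one nitrogen. That nitrogen keeps the ylide's methyl group. C4 bears the acetyl group, C2 bears the varied group, and both are drawn as stereocentres.

A gap is called only where it is larger than 1.0 kcal/mol; the numbers compared are electronic energies in the gas phase; both members' barriers are counted from the separated molecules; the geometries come from B3LYP-D3(BJ)/def2-SVP for both levels. The members are compared by their endo transition states, and the exo ones are left out.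

For the methyl member the barrier at M06-2X/def2-TZVP is 7.3 kcal/mol, for the methylseleno member it is 4.3 kcal/mol; the methylseleno member's is the lower by 3.0 kcal/mol.

The methyl member's barrier stands at 7.4 kcal/mol and the methylseleno member's at 3.7 kcal/mol at ωB97M-V/def2-TZVP; between the two lies a gap of 3.7 kcal/mol, the methylseleno member being the lower.

Set against M06-2X/def2-TZVP, ωB97M-V/def2-TZVP moves the methyl member's barrier by +0.1 kcal/mol and the methylseleno member's by -0.6 kcal/mol; the methylseleno member's barrier less the methyl member's makes a gap of -3.0 kcal/mol before the change and of -3.7 kcal/mol after, a move of 0.7 kcal/mol.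

Among 128 counted pairs that 141 reactions of the class form, a gap moves by 0.2 kcal/mol in the median where a barrier moves by 0.2 kcal/mol (sizes alone), and by 0.4 kcal/mol or less in eight pairs of ten; among the 89 pairs with a called gap at M06-2X/def2-TZVP the order is the same at ωB97M-V/def2-TZVP for 85, the other way round for none and too close to call for 4; this pair is among those counted.

Where a further pair of the class comes in, the estimate of the gap at ωB97M-V/def2-TZVP is the gap at M06-2X/def2-TZVP, to within 0.4 kcal/mol in eight cases of ten; a barrier's own median move, 0.2 kcal/mol, does not exceed a gap's 0.2 kcal/mol; what is counted is what the change of level does to a pair's gap, not the error of either level.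

This pair's own move of the gap, 0.7 kcal/mol, lies beyond the 0.4 kcal/mol that covers eight cases of ten; and the order stands: the lower barrier is the methylseleno member's at M06-2X/def2-TZVP and at ωB97M-V/def2-TZVP.

How often such an estimate holds was counted on some computed cases of the class; for further cases it may hold less often.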